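Let us start with what stands on the board: `C[CH:7](C/[CH:2]=[N:8]\N)[NH:5][OH:4]`. C7 carries a methyl group, a hydrogen and the nitrogen N5 of a hydroxylamino group, whose oxygen O4 holds H4. One methylene group separates C7 from C2, the carbon doubly bonded to N8, and N8 bears a terminal amino group. The products are `C[CH:7]1C[CH:2]1[NH:8]N` and `[O:4]=[NH:5]`.

Now the bonds. C7-C2 forms, and with the methylene carbon between these two atoms a three-membered ring closes. N8-H4 forms. C7-N5 breaks. O4-H4 breaks. The small fragment leaves with its nitrogen-oxygen bond drawn double, and C2-N8 drops to a single bond. The reacting atoms H4, O4, N5, C7, C2 and N8 make up a ring of six atoms at the transition state.

What would one say from the structures alone? The forecaster reasoned that closing a three-membered ring is geometrically demanding and that the departing small molecule is high in energy. It reasoned that both points should push the barrier up and should place the transition state late. The forecaster expected C7-N5 to stretch before N8-H4 changes, since it thought that weakening the carbon-nitrogen bond is what turns the pi electrons of C2 toward C7 and lets O4 release H4. The hydrogen shift would then come as a second phase, so the forecaster pictured a path in two stages over one saddle.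

We walk along the path now and need two conventions. For the energies, what follows is electronic energy at B3LYP-D3(BJ)/def2-SVP in the gas phase wherever nothing else is named, with each barrier counted from the minimum at the reactant end of the path. For the bonds, by bond order is meant the Wiberg bond order in the IAO basis.

We look at the molecule near the reactant end, with an eye on where H4 sits between O4 and N8 and on the distance between the two carbons. The calculation gives that at 25% of the stretch of the path in which the bonds change the electronic energy at B3LYP-D3(BJ)/def2-SVP in the gas phase is 35.6 kcal/mol above the minimum at the reactant end of the path, with C7-C2 at 2.26 Å (bond order 0.05), N8-H4 at 1.63 Å (0.15), C7-N5 at 1.78 Å (0.85), O4-H4 at 0.99 Å (0.73).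

Where does the saddle stand? According to the calculation, the transition state lies at 57% of the stretch of the path in which the bonds change. On the position: the blind forecast that the transition state would be late holds: judged by how far the bond changes have come, the transition state is late.

How high is it? At the top of the path the calculation gives a barrier of 60.7 kcal/mol in electronic energy above the minimum at the reactant end of the path at B3LYP-D3(BJ)/def2-SVP in the gas phase. On the same geometries, the second level of the calculation gives a barrier of 69.1 kcal/mol in electronic energy above the minimum at the reactant end of the path at ωB97M-V/def2-TZVP//B3LYP-D3(BJ)/def2-SVP in the gas phase. On the height: the blind forecast of 43.0 kcal/mol for the barrier in electronic energy above the minimum at the reactant end of the path at B3LYP-D3(BJ)/def2-SVP in the gas phase came out 17.7 kcal/mol too low.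

Next we ask about the sequence of the hydrogen transfer and the ring closure. The calculation finds that along the path C7-C2 lags behind N8-H4. The same question for the bond that releases the hydrogen gets a parallel reply: along the path O4-H4 changes before C7-C2. On the leaving group against the hydrogen's arrival: the blind forecast that C7-N5 would change before N8-H4 along the path stays open: the calculation does not settle it. On the shape of the path: the forecast that the path would run in two stages does not hold: the path runs in one stage.

What remains is the product end, where we look at the new ring bond and at how far the small fragment has moved away from C7. The calculation gives that at 99% of the stretch of the path in which the bonds change the electronic energy at B3LYP-D3(BJ)/def2-SVP in the gas phase is 47.9 kcal/mol above the minimum at the reactant end of the path, with C7-C2 at 1.60 Å (bond order 0.83), N8-H4 at 1.02 Å (0.86), C7-N5 at 2.45 Å (0.09), O4-H4 at 1.92 Å (0.04).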